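`c1ccc(C[N:4]=[N+:9]=[N-:5])cc1.C[C:3]#[C:1]Br`

Note to self, ring first: the bonds change in a ring of five atoms, N4, N9 and N5 from the azide chain and C3 and C1 from the alkyne. Drawn out, the step is `c1ccc(C[N:4]=[N+:9]=[N-:5])cc1.C[C:3]#[C:1]Br>>C[c:3]1[n:4](Cc2ccccc2)[n:9][n:5][c:1]1Br`. The step drawn here, read from left to right, is a 1,3-dipolar cycloaddition of an azide to an alkyne.

Go through the left side atom by atom. N4 is the nitrogen that carries the benzyl group through its methylene carbon, N9 is the middle nitrogen with the formal plus charge, and N5 is the terminal nitrogen with the formal minus charge. In the other partner, C3 carries the methyl group, C1 carries the bromine, and C3-C1 is drawn as a triple bond. N4-N9 and N9-N5 are both drawn as double bonds.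

On the right side the same five atoms make one ring. Reading round it: N4 is bonded to C3 and to N9, N9 to N5, N5 to C1, and C1 back to C3. The benzyl group stays on N4, the methyl group on C3 and the bromine on C1, so the carbon with the methyl group is bonded to the nitrogen with the benzyl group, and the carbon with the bromine is bonded to N5. Two bonds form, N4-C3 and N5-C1, and no drawn bond breaks.

A note on conventions: the level is B3LYP-D3(BJ)/def2-SVP in the gas phase, the energies are given in electronic energy and a barrier is counted from the complex of the two partners, unless something else is named. On the bonds, the bond orders are of Wiberg's kind, in the IAO basis.

The atoms to watch are N4 with C3 and N5 with C1. In the calculation, 25% into the stretch of the path in which the bonds change, the electronic energy at B3LYP-D3(BJ)/def2-SVP in the gas phase stands at 21.8 kcal/mol above the complex of the two partners; N4-C3 is 2.26 Å long (bond order 0.22), N5-C1 is 2.26 Å long (0.23).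

Where does the transition state lie? The transition state comes at 28% of the stretch of the path in which the bonds change.

How far have the two forming bonds come by then? The two forming bonds have made 21% of their change in bond order at the transition state, on average: by that measure (under 40% early, over 60% late) it is early; where it lies on the way, in per cent of the stretch, is another measure.

How high is the barrier? The calculation finds a barrier of 22.0 kcal/mol at B3LYP-D3(BJ)/def2-SVP in the gas phase, in electronic energy, above the complex of the two partners. Right beside it stands a barrier of 25.3 kcal/mol at ωB97M-V/def2-TZVP//B3LYP-D3(BJ)/def2-SVP in the gas phase, in electronic energy, above the complex of the two partners. The path runs in one stage.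

Back to the pairs N4 with C3 and N5 with C1. Where do N4-C3 and N5-C1 stand towards the close of the stretch? The calculation has it that 98% into the stretch of the path in which the bonds change, the electronic energy at B3LYP-D3(BJ)/def2-SVP in the gas phase stands at 51.1 kcal/mol below the complex of the two partners; N4-C3 is 1.46 Å long (bond order 1.16), N5-C1 is 1.39 Å long (1.27).

The path goes on beyond the point at 98% of that stretch: the energy there is still 21.1 kcal/mol above the minimum at the product end of the path. The step comes with a -72.2 kcal/mol reaction energy at B3LYP-D3(BJ)/def2-SVP in the gas phase, in electronic energy, between the minima at the two ends of the path.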